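How much does the barrier of this step depend on the kind of calculation, and what do I allow for on a next step of its kind?

Let us read the groups off the drawing: `C/[CH:4]=[CH:3]/[CH-:2][N+:5]#[C:6]c1cccc(C#N)c1>>C[C@@H:4]1[CH:3]=[CH:2][N:5]=[C:6]1c1cccc(C#N)c1`. The step drawn here, read from left to right, is a 1,5-electrocyclisation of a C-vinyl nitrile ylide.

Take the reactant from one end of its chain to the other. C6 carries a phenyl ring with a cyano group in the meta position, and a triple bond joins C6 to N5, which bears a formal positive charge. Next to N5 stands C2, with one hydrogen and a formal negative charge. C2 is joined to C3, and C3-C4 is a double bond. C4 carries a methyl group and one hydrogen.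

The new bond C6-C4 forms between the two ends of this chain and closes a five-membered ring of C2, C3, C4, C6 and N5. C3-C4 drops to a single bond, and C2-C3 rises to a double bond. The triple bond at N5 becomes a double bond, which makes C6 an imine carbon, and the two formal charges are gone. C4 is now a stereocentre.

Counted from the reactant at its lowest located minimum: electronic energies, gas phase, geometries from B3LYP-D3(BJ)/def2-SVP throughout. This step's barrier reads 12.0 kcal/mol at B3LYP-D3(BJ)/def2-SVP and 9.5 kcal/mol at ωB97M-V/def2-TZVP, a move by -2.5 kcal/mol. The median move among 145 steps of its class computed alike is -2.7 kcal/mol; eight of ten of those steps lie between -3.6 kcal/mol and -2.0 kcal/mol: this step lies inside that span. What carries over to a next step computed alike is the barrier at B3LYP-D3(BJ)/def2-SVP plus the class's median, with an allowance of 0.9 kcal/mol, as an estimate of the barrier at ωB97M-V/def2-TZVP: eight of ten or more of the counted steps lay inside. Taken as it is, this step's barrier at B3LYP-D3(BJ)/def2-SVP misses the one at ωB97M-V/def2-TZVP by 2.5 kcal/mol; counting the median in, the sum is 9.3 kcal/mol, the distance 0.2 kcal/mol: within the allowance. This step belongs to the 145 steps counted.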